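I begin with what the forecaster could see. It had the structures and the list of changing bonds. It had no number of the calculation. Here is the step as drawn: `C(/c1ccccc1O)(=N\NC(c1ccn[n:9]c1)=O)C.C[CH2:4][Br:2]>>c1c(C(=O)N/N=C(\C)c2c(cccc2)O)ccn[n+:9]1[CH2:4]C.[Br-:2]`

I read the drawing myself. N9 is a ring nitrogen of the substrate, bonded to a second ring nitrogen. C4 is the methylene carbon of the bromoethane, and it carries Br2. Both reactants are neutral. N9-C4 forms. C4-Br2 breaks. The product ring carries a formal positive charge on N9. The second product is bromide.

The drawing shows a displacement of halide from an alkyl halide by the ring nitrogen of a pyridine-type ring.

Now the forecaster's reasoning. The forecaster reasoned that two neutral partners must develop separate positive and negative charges. It thought this should push the barrier up. It expected the methyl group on C4 to hamper the backside approach slightly. It thought the neighbouring ring nitrogen and the acyl hydrazone substituent should withdraw electron density. It expected N9 to be a weaker nucleophile than a pyridine nitrogen for that reason. It thought the adjacent lone pair should give some compensating push. The forecaster reasoned that the large substrate could spread the growing positive charge. It thought the amide hydrogen could offer weak help to the departing bromide. It expected that help to be limited. The forecaster expected bromide to be a good leaving group. It reasoned that charge must build on the bromine at the saddle point. It expected C4-Br2 to be strongly stretched there for that reason. It expected N9-C4 to stay clearly longer there than in the product. The forecaster concluded with one figure for the barrier and one length for each changing bond.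

I turn to the calculation. Both energies and geometries stem from OrbMol v2, a neural network potential. Counting starts at the partners' complex, in gas-phase electronic energy, if nothing else is said.

I take the energy now. How high does the barrier lie? This step has a barrier of 34.1 kcal/mol. The blind forecast of 29.0 kcal/mol for the barrier came out 5.1 kcal/mol too low. The barrier rests on one starting conformer.

Next I look at the two bonds in the saddle point. GFN2-xTB yielded charges and Wiberg bond orders. I read N9-C4 with a bond order of 0.47 at the saddle point, beside C4-Br2 with a bond order of 0.36.

Now the lengths, one bond at a time. The reactant has C4-Br2 of length 1.96 Å at the reactant end of the path. The saddle point has C4-Br2 of length 2.59 Å in the transition state. The forecast of 2.55 Å for C4-Br2 lay 0.04 Å too short.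

I move to the new bond. The product has N9-C4 measuring 1.48 Å at the product end. The saddle point has N9-C4 of length 1.90 Å at the saddle point. The guess of 2.00 Å for N9-C4 ended up 0.10 Å too long. The potential was built to copy ωB97M-V with def2-TZVPD.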